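`CC(C)[C@@H:7](C)N[c:4]1c2nccnc2n[c:2]([F:1])[c:6]1-[c:9]1[c:8]([F:3])cc(F)c[c:10]1[F:5]`

Put your eye on the single bond C9-C6, the only link between the two aromatic parts of this molecule: `CC(C)[C@@H:7](C)N[c:4]1c2nccnc2n[c:2]([F:1])[c:6]1-[c:9]1[c:8]([F:3])cc(F)c[c:10]1[F:5]`. The motion is a rotation about the bond between two aromatic rings, by way of the flat form. On one end of that bond you have a benzene ring carrying fluorines, attached through C9. On the other end you have a pyridine ring fused to a pyrazine ring, attached through C6, with its ring nitrogen bonded to C2. What stands beside the axis? Around C9-C6, C8 bears a fluorine, C10 bears a fluorine, C4 bears a nitrogen substituent and C2 bears a fluorine. Follow the substituent on C4 outward: an amine nitrogen leads to a stereocentre holding a methyl group, an isopropyl group and H7. That whole branch has to travel with the fused rings as they turn against the benzene ring. Which neighbours meet on the way? Going through the plane brings C8 past C2 and C10 past C4. One ring bears like groups on both sides of the axis, so the other way through the plane brings the same kinds of group together. The drawing leaves the geometry and the energy open, and you can take them in turn. How far do the rings turn? At the saddle point the twist about C9-C6 comes to 5°; it is about 65° at the start and about 65° at the end. The torsion C8-C9-C6-C4 measures 172° at the saddle point. What happens on the fluorine side of the passage? At the saddle point F3···F1 is down to 2.33 Å. Now look across at the pair C10 and C4, with the branch on the amine. The nearest approach on that side is F5···H7 at 2.35 Å. Does the frame around the axis give way? The angle C10-C9-C6 moves from 122° through 125° at the saddle point to 122°. C9-C6 goes from 1.48 Å at the start to 1.49 Å at the saddle point and to 1.48 Å at the end. Now for the energies. Energies are electronic, for the gas phase, and a barrier counts from the starting minimum. The neural network potential OrbMol v2 stands in for ωB97M-V/def2-TZVPD throughout; only one starting conformer was followed. What does the passage cost? The molecule pays a barrier of 27.9 kcal/mol. And do the two ends differ? 0.0 kcal/mol parts the two ends, which count as level.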